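Look at the drawing first: `C[C:5](=[O:3])[C:1](c1ccncc1)=[C:7]=[O:10].[CH:8]#[CH:4]>>C[c:5]1[o:3][cH:8][cH:4][c:7](=[O:10])[c:1]1-c1ccncc1`. On the left, C1 is the busy carbon. It holds a pyridine ring, it is double bonded to C7, and it is joined by a single bond to C5. C7 is the ketene carbon, with O10 double bonded to it. C5 is the carbonyl carbon of an acetyl group: it carries a methyl group and O3. The other partner is plain acetylene, where C8 and C4 each hold one hydrogen and nothing else.

On the right, O3-C8 forms and C7-C4 forms. The product has a six-membered ring with one oxygen in it, and the methyl group, the pyridine ring and the ketone oxygen stay on that ring. C5-C1 rises to a double bond, O3-C5 drops to a single bond, C1-C7 drops to a single bond and C8-C4 drops to a double bond. The step drawn here, read from left to right, is a [4+2] cycloaddition of an alpha-oxoketene with an alkyne to a 4H-pyran-4-one.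

How high is the climb to the saddle point? What number does that climb take as the kind of energy changes? What happens to it when other methods are used on the same structures? And where does the step end?

Unless something else is named, an energy here is an electronic energy at ωB97M-V/def2-TZVP on geometries from B3LYP-D3(BJ)/def2-SVP in the gas phase, and a barrier is counted from the separated molecules. For this step the calculation finds a barrier in electronic energy above the separated molecules at ωB97M-V/def2-TZVP//B3LYP-D3(BJ)/def2-SVP in the gas phase that comes to 23.1 kcal/mol. Counting the zero-point term gives a barrier in electronic energy with zero-point energy above the separated molecules at ωB97M-V/def2-TZVP//B3LYP-D3(BJ)/def2-SVP in the gas phase that comes to 24.2 kcal/mol. Enthalpy comes next, with a barrier in enthalpy above the separated molecules at ωB97M-V/def2-TZVP//B3LYP-D3(BJ)/def2-SVP in the gas phase that comes to 23.3 kcal/mol. Free energy brings a barrier in free energy (harmonic, 1 atm) above the separated molecules at ωB97M-V/def2-TZVP//B3LYP-D3(BJ)/def2-SVP in the gas phase that comes to 35.1 kcal/mol. A different handling of the low modes gives a barrier in free energy (low modes after Grimme, 1 atm) above the separated molecules at ωB97M-V/def2-TZVP//B3LYP-D3(BJ)/def2-SVP in the gas phase that comes to 35.0 kcal/mol.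

The standard state is the fixed pressure or concentration at which every species is counted when a free energy is quoted, and a dissolved species is counted by its concentration. Changing it gives a barrier in free energy (harmonic, 1 M) above the separated molecules at ωB97M-V/def2-TZVP//B3LYP-D3(BJ)/def2-SVP in the gas phase that comes to 33.2 kcal/mol, and with the low modes handled as before, a barrier in free energy (low modes after Grimme, 1 M) above the separated molecules at ωB97M-V/def2-TZVP//B3LYP-D3(BJ)/def2-SVP in the gas phase that comes to 33.1 kcal/mol.

Now leave the atoms where they are and swap only the method. Keeping the structures of the saddle point and of the minima on both sides as B3LYP-D3(BJ)/def2-SVP gave them, the barrier in electronic energy above the separated molecules in the gas phase is 17.0 kcal/mol at B3LYP-D3(BJ)/def2-SVP, 19.8 kcal/mol at B3LYP-D3(BJ)/def2-TZVP, 23.1 kcal/mol at M06-2X/6-311+G(d,p), 20.3 kcal/mol at M06-2X/6-31G(d) and 23.1 kcal/mol at ωB97M-V/def2-TZVP. Three of these can also be read as shifts from the method that made the structures. In electronic energy in the gas phase, the change from B3LYP-D3(BJ)/def2-SVP to B3LYP-D3(BJ)/def2-TZVP//B3LYP-D3(BJ)/def2-SVP raises the barrier, counted from the separated molecules, by 2.8 kcal/mol. Likewise, in electronic energy in the gas phase, the change from B3LYP-D3(BJ)/def2-SVP to M06-2X/6-31G(d)//B3LYP-D3(BJ)/def2-SVP raises the barrier, counted from the separated molecules, by 3.3 kcal/mol. Finally, in electronic energy in the gas phase, the change from B3LYP-D3(BJ)/def2-SVP to M06-2X/6-311+G(d,p)//B3LYP-D3(BJ)/def2-SVP raises the barrier, counted from the separated molecules, by 6.1 kcal/mol.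

The path ends with a reaction energy in electronic energy between the minima at the two ends of the path at B3LYP-D3(BJ)/def2-SVP in the gas phase that comes to -62.4 kcal/mol. It also shows a reaction energy in electronic energy between the minima at the two ends of the path at ωB97M-V/def2-TZVP//B3LYP-D3(BJ)/def2-SVP in the gas phase that comes to -56.3 kcal/mol.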